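A: Here are the structures: `[O:4]=[C:1]([O:6][C:7]([CH3:8])(C)C)N(C(NC(=O)c1oc(cc1)-c1ccc(cc1)[N+](=O)[O-])=S)c1nc(cc(OC)n1)C>>N(c1nc(OC)cc(C)n1)(C(=S)NC(c1oc(cc1)-c1ccc([N+]([O-])=O)cc1)=O)[C:1]([OH:4])=[O:6].[C:7](C)(C)=[CH2:8]`. The forecaster reasoned that O4 would take H8 from C8 in the same step that would break O6-C7, with no intermediate.

B: What do you call that step?

A: The drawing shows a loss of isobutene from a tert-butyl carbamate.

B: What did the forecaster make of the bond to C7?

A: The forecaster reasoned that O6-C7 would stretch well ahead of the hydrogen transfer. It pictured a tight ion pair at the transition state, with a cation-like tert-butyl fragment sitting on a carboxylate-like unit. It argued that the three alkyl groups on C7 would stabilise the positive charge.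

B: And the nitrogen, which carries the pyrimidine ring and the thiocarbonyl group?

A: The forecaster argued that both would pull the nitrogen lone pair away from the carbamate carbonyl. That should make for a better leaving group and a moderate lowering of the barrier against a simple tert-butyl ester, though O4 should lose some basicity.

B: Was there anything working the other way?

A: The forecaster reasoned that charge separation would find no stabilisation in the gas phase. It judged the barrier from those two effects.

B: And where would H8 sit?

A: The forecaster reasoned that the cation-like fragment would activate the hydrogen on C8 and that O4 would be a good acceptor. That should put H8 close to the centre of the transfer, between its two partners.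

B: Now the calculation. What stands behind its numbers?

A: Both energies and geometries were produced by OrbMol v2, which is a neural network potential. The potential approximates ωB97M-V/def2-TZVPD. Electronic energies were corrected by a small network trained on related steps at the potential's target DFT level. Barriers start from the path's first minimum, as gas-phase electronic energy.

B: What is the barrier?

A: The step comes out with a 39.5 kcal/mol barrier. The blind forecast of 35.0 kcal/mol for the barrier lies 4.5 kcal/mol under the calculated value. One starting conformer stands behind the barrier.

B: And the energy of the products?

A: The calculation finds a reaction energy of 13.2 kcal/mol from start to end of the path, with the products together as one complex.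

B: Now the geometry. What does O6-C7 look like?

A: The optimised structures give O6-C7 at 1.47 Å at the path's reactant end and an O6-C7 distance of 2.27 Å at the saddle point. GFN2-xTB supplied the Wiberg bond orders. For the heavy atoms, the saddle point carries an O6-C7 bond order of 0.14 in the transition state and a C7-C8 bond order of 1.37. Around C1 the same structure carries a C1-O4 bond order of 1.40 and a C1-O6 bond order of 1.54.

B: Which bond to H8 comes next?

A: Take O4-H8, the one that forms. The computed structures give O4-H8 of length 0.98 Å at the path's product end and an O4-H8 distance of 1.42 Å at the saddle. The guess of 1.32 Å for O4-H8 is 0.10 Å shorter than the calculated value.

B: And the bond that breaks at H8?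

A: For that one the calculation finds C8-H8 of length 1.09 Å at the path's reactant end and a C8-H8 distance of 1.24 Å in the transition state. The guess of 1.30 Å for C8-H8 is 0.06 Å longer than the calculated value. Zero-point energy is not part of the electronic energies, and a hydrogen moves in this step.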